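Two small molecules are drawn, a carbodiimide with a substituted carbon on one nitrogen and ethane: `N=[C:6]=[N:4]C(N)O.C[CH3:2]>>[H]/N=[C:6](/[NH:4]C(N)O)[CH2:2]C`. The steps of one class all share one pattern of changing bonds between the same elements; in this step a carbon-carbon bond forms, a hydrogen-nitrogen bond forms, a carbon-hydrogen bond breaks and a carbon-nitrogen double bond becomes a single bond; the members are steps that start from two molecules, taken from a public data set and computed anew. Of a structure only the changing bonds, and which of them have an atom in common, decide on membership; 10 non-hydrogen atoms is the largest member's size.

Start with the carbodiimide, `N=[C:6]=[N:4]C(N)O`. Its central carbon, C6, carries two double bonds, one to N4 and one to an unlabelled nitrogen that bears a single hydrogen. N4 carries the side chain: one carbon holding an amino group, a hydroxyl group and a hydrogen. As drawn, neither C6 nor N4 has a hydrogen of its own. The partner, `C[CH3:2]`, has single bonds throughout. Its two carbons are alike as drawn, and C2 is the one that is labelled: it bears H2, two other hydrogens and a methyl group. In this step C2-H2 breaks. H2 is taken up by N4, where the new bond N4-H2 forms, and C2 is taken up by C6, where the new bond C2-C6 forms. N4-C6 drops to a single bond. At the saddle point the reacting atoms C2, H2, N4 and C6 form a ring of four atoms. In the product, `[H]/N=[C:6](\[CH2:2]C)[NH:4]C(N)O`, C6 newly bears an ethyl group, and N4 newly bears a hydrogen.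

In this class two molecules meet at the saddle point; level, geometries and harmonic frequencies: B3LYP-D3(BJ)/def2-SVP; ideal gases, 298.15 K, 1 atm each; barriers count from the separated molecules. Three terms lead from the electronic barrier to the free energy of activation: zero-point energy, thermal enthalpy, and minus the temperature times the entropy, each as a change. This step has an electronic barrier of 69.4 kcal/mol; in free energy it stands at 78.0 kcal/mol: a correction of +8.6 kcal/mol. The entropy term alone comes to +11.4 kcal/mol: at the saddle point two molecules move as one unit, and free motion has turned into vibration. Over 75 counted steps of the class: a median correction of +9.0 kcal/mol, +7.4 kcal/mol to +11.2 kcal/mol for four in five; this step's correction lies inside that range. To estimate a further step of this class, add 9.0 kcal/mol to its electronic barrier and expect to be within 2.2 kcal/mol, as for at least four in five counted steps. Checked on this step itself: 78.4 kcal/mol from the rule, 78.0 kcal/mol from the calculation, a distance of 0.4 kcal/mol, inside the margin.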